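The bonds to be made and broken are named by the drawing `CO[C:4]#[CH:2].C1CC1O[BH:7]OC1CC1>>CO/[CH:4]=[CH:2]/[B:7](OC1CC1)OC1CC1`: C2-B7 and C4-H7 form, and B7-H7 breaks. As drawn, from left to right, this step is a hydroboration of an alkyne by a free monomeric borane, boron and hydrogen adding to one side over four centres. The alkyne `[CH:2]#[C:4]OC` has two distinct carbon ends on its triple bond C2-C4. C2 is the terminal carbon and carries one hydrogen atom. C4 is the internal carbon; it carries a methoxy group through the oxygen atom and has no hydrogen atom as drawn. The borane `[BH:7](OC1CC1)OC1CC1` has three substituents on B7: the hydrogen H7 and two oxygen atoms. Each of those oxygen atoms bears a cyclopropyl group. Both reactants are neutral, and the drawing places no formal charge on any atom. The product `CO/[CH:4]=[CH:2]/[B:7](OC1CC1)OC1CC1` is a single molecule, new in its C2-B7 and C4-H7 bonds. C2 now bears B7 and its own hydrogen atom, and C4 bears the methoxy group and the former H7. C2-C4 is a double bond in this structure, with the methoxy group and B7 drawn on opposite sides of it. B7 now bears C2 and the two oxygen atoms. The two barriers told here count from the separated molecules; in this class two molecules meet at the saddle point; all at B3LYP-D3(BJ)/def2-SVP, geometries and harmonic frequencies too, as ideal gases at 298.15 K and 1 atm each. To the electronic barrier are added the changes in zero-point energy and thermal enthalpy and the entropy term, which is minus the temperature times the change in entropy. The correction of +12.8 kcal/mol carries this step's electronic barrier, 21.6 kcal/mol, to the barrier in free energy, 34.4 kcal/mol. By itself the entropy term is +13.3 kcal/mol: two molecules that moved freely are one unit at the saddle point, and that motion is now vibration. Over 126 counted steps of the class: a median correction of +12.8 kcal/mol, +11.2 kcal/mol to +14.2 kcal/mol for four in five; this step's correction lies inside that range. Once 12.8 kcal/mol was added, the electronic barrier came within the margin, 1.6 kcal/mol, of the barrier in free energy in at least four of five counted steps; estimate a further step likewise. Applied here the rule yields 34.4 kcal/mol, the calculation 34.4 kcal/mol; that leaves 0.0 kcal/mol, which is inside the margin.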